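Two bonds have to break in `CC(C)(C)O[C:5]1=[CH:7][CH2:9][S:1](=O)(=O)[C@@H:3]1C>>CC(C)(C)O/[C:5](=[CH:3]\C)[CH:7]=[CH2:9].O=[S:1]=O`: C3-S1 and C9-S1, the two links from sulfur to the ring carbons, and none forms as drawn. The reactant's ring has five members: S1, C3, C5, C7 and C9. C3 carries a methyl group, C5 carries the tert-butoxy group, and the one ring double bond joins C5 to C7. Once sulfur dioxide has left, the four ring carbons remain as an open chain. C3-C5 rises to a double bond, C7-C9 rises to a double bond, and C5-C7 drops to a single bond. The step drawn here, read from left to right, is a cheletropic loss of sulfur dioxide from a 3-sulfolene to a diene.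

The saddle point of this step and the minima on both sides were optimised at B3LYP-D3(BJ)/def2-SVP in the gas phase. Every other level named below is a single point on those geometries. What barrier does each level give for this saddle point? And how far does each number lie from the one at the geometry's own level? Unless something else is named, an energy here is an electronic energy at B3LYP-D3(BJ)/def2-SVP in the gas phase, and a barrier is counted from the reactant at its lowest located minimum.

With the geometry's own level, the step has a barrier in electronic energy above the reactant at its lowest located minimum at B3LYP-D3(BJ)/def2-SVP in the gas phase that comes to 17.6 kcal/mol. The first single point keeps the basis set of the geometry and offers a barrier in electronic energy above the reactant at its lowest located minimum at B3LYP/def2-SVP//B3LYP-D3(BJ)/def2-SVP in the gas phase that comes to 18.6 kcal/mol. The second keeps the functional of the geometry and changes the basis set, and there the step has a barrier in electronic energy above the reactant at its lowest located minimum at B3LYP-D3(BJ)/def2-TZVP//B3LYP-D3(BJ)/def2-SVP in the gas phase that comes to 23.2 kcal/mol. Two single points then use a different functional, with one basis set and then another: the step has a barrier in electronic energy above the reactant at its lowest located minimum at M06-2X/6-31G(d)//B3LYP-D3(BJ)/def2-SVP in the gas phase that comes to 28.5 kcal/mol, and next a barrier in electronic energy above the reactant at its lowest located minimum at M06-2X/6-311+G(d,p)//B3LYP-D3(BJ)/def2-SVP in the gas phase that comes to 26.7 kcal/mol. The final single point brings a barrier in electronic energy above the reactant at its lowest located minimum at PBE0-D3(BJ)/def2-TZVP//B3LYP-D3(BJ)/def2-SVP in the gas phase that comes to 30.4 kcal/mol.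

The step as a whole also carries a number at each level. The geometry's own level assigns it an 11.0 kcal/mol reaction energy in electronic energy between the separate, relaxed molecules of the two sides at B3LYP-D3(BJ)/def2-SVP in the gas phase. The two single points that opened the series yield a 4.6 kcal/mol reaction energy in electronic energy between the separate, relaxed molecules of the two sides at B3LYP/def2-SVP//B3LYP-D3(BJ)/def2-SVP in the gas phase and a 15.3 kcal/mol reaction energy in electronic energy between the separate, relaxed molecules of the two sides at B3LYP-D3(BJ)/def2-TZVP//B3LYP-D3(BJ)/def2-SVP in the gas phase. The next pair yields a 17.5 kcal/mol reaction energy in electronic energy between the separate, relaxed molecules of the two sides at M06-2X/6-31G(d)//B3LYP-D3(BJ)/def2-SVP in the gas phase and a 15.6 kcal/mol reaction energy in electronic energy between the separate, relaxed molecules of the two sides at M06-2X/6-311+G(d,p)//B3LYP-D3(BJ)/def2-SVP in the gas phase. Closing the series is a 27.6 kcal/mol reaction energy in electronic energy between the separate, relaxed molecules of the two sides at PBE0-D3(BJ)/def2-TZVP//B3LYP-D3(BJ)/def2-SVP in the gas phase.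

Now the distance of each single point from the reference, barrier by barrier and in the order used above. For the first single point, set against B3LYP-D3(BJ)/def2-SVP, B3LYP/def2-SVP//B3LYP-D3(BJ)/def2-SVP moves the barrier, counted from the reactant at its lowest located minimum, by 1.0 kcal/mol, which counts as about the same, both in electronic energy in the gas phase. Turning to the second, set against B3LYP-D3(BJ)/def2-SVP, B3LYP-D3(BJ)/def2-TZVP//B3LYP-D3(BJ)/def2-SVP raises the barrier, counted from the reactant at its lowest located minimum, by 5.6 kcal/mol, both in electronic energy in the gas phase. For the opening member of the next pair, set against B3LYP-D3(BJ)/def2-SVP, M06-2X/6-31G(d)//B3LYP-D3(BJ)/def2-SVP raises the barrier, counted from the reactant at its lowest located minimum, by 10.9 kcal/mol, both in electronic energy in the gas phase. For its partner, set against B3LYP-D3(BJ)/def2-SVP, M06-2X/6-311+G(d,p)//B3LYP-D3(BJ)/def2-SVP raises the barrier, counted from the reactant at its lowest located minimum, by 9.0 kcal/mol, both in electronic energy in the gas phase. Finally, set against B3LYP-D3(BJ)/def2-SVP, PBE0-D3(BJ)/def2-TZVP//B3LYP-D3(BJ)/def2-SVP raises the barrier, counted from the reactant at its lowest located minimum, by 12.7 kcal/mol, both in electronic energy in the gas phase.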